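`c1cc([B:6](c2ccncc2)[CH2:9][C:7]#[N:5])ccn1`

Start at boron, B6. Two pyridine rings sit on it, and its third neighbour is a methylene carbon, C9. What hangs on C9? A cyano group, with C7 bonded to C9 and N5 at the end of the chain.

Here is the step as drawn: `c1cc([B:6](c2ccncc2)[CH2:9][C:7]#[N:5])ccn1>>c1cc([B:6](c2ccncc2)[N:5]=[C:7]=[CH2:9])ccn1`. Compare the two sides, atom by atom. B6-N5 forms. B6-C9 breaks. C9-C7 rises to a double bond. C7-N5 is a triple bond on the left and a double bond on the right. What stays in place? Both pyridine rings remain on B6, and the chain of C9, C7 and N5 stays connected. Boron has moved from one end of that chain to the other.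

As drawn, from left to right, this step is a 1,3 shift of boron from carbon to nitrogen in alpha-boryl nitriles.

How high is the pass between these two structures? And when you quote that height, what exactly are you quoting, given that one saddle point can carry several numbers, all of them correct? From where do you count, and with which level of theory?

Let us fix the terms. For this discussion, unless the sentence names something else, read every energy as electronic energy at ωB97M-V/def2-TZVP on geometries from B3LYP-D3(BJ)/def2-SVP in the gas phase and every barrier as measured from the reactant at its lowest located minimum. The calculation finds a 24.3 kcal/mol barrier above the reactant at its lowest located minimum, in electronic energy at ωB97M-V/def2-TZVP//B3LYP-D3(BJ)/def2-SVP in the gas phase.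

Now the starting point. You have one molecule here, and the path has its own end to count from. Counted from there, the saddle point stands at a 24.3 kcal/mol barrier above the minimum at the reactant end of the path, in electronic energy at ωB97M-V/def2-TZVP//B3LYP-D3(BJ)/def2-SVP in the gas phase.

Next, hold the structures still and change the method applied to them. What does each method give? The barrier in electronic energy above the reactant at its lowest located minimum in the gas phase, always with the saddle point and the minima on both sides as optimised at B3LYP-D3(BJ)/def2-SVP, comes to 25.4 kcal/mol at B3LYP-D3(BJ)/def2-SVP, 27.2 kcal/mol at B3LYP/6-31G(d), 23.5 kcal/mol at M06-2X/6-311+G(d,p), 21.5 kcal/mol at PBE0-D3(BJ)/def2-SVP and 24.3 kcal/mol at ωB97M-V/def2-TZVP.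

Your reference now is the method that produced the geometries. How far does each of the others move away from it? Take them one at a time. From B3LYP-D3(BJ)/def2-SVP to B3LYP/6-31G(d)//B3LYP-D3(BJ)/def2-SVP the barrier, counted from the reactant at its lowest located minimum, rises by 1.8 kcal/mol; both barriers are in electronic energy in the gas phase. Turn to the next one: from B3LYP-D3(BJ)/def2-SVP to M06-2X/6-311+G(d,p)//B3LYP-D3(BJ)/def2-SVP the barrier, counted from the reactant at its lowest located minimum, falls by 1.9 kcal/mol; both barriers are in electronic energy in the gas phase. The remaining case is this: from B3LYP-D3(BJ)/def2-SVP to PBE0-D3(BJ)/def2-SVP//B3LYP-D3(BJ)/def2-SVP the barrier, counted from the reactant at its lowest located minimum, falls by 3.9 kcal/mol; both barriers are in electronic energy in the gas phase.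

Where does the step lead, then? The shift has a reaction energy of -2.2 kcal/mol between the minima at the two ends of the path, in electronic energy at ωB97M-V/def2-TZVP//B3LYP-D3(BJ)/def2-SVP in the gas phase. The same path carries a reaction energy of -9.1 kcal/mol between the minima at the two ends of the path, in electronic energy at B3LYP-D3(BJ)/def2-SVP in the gas phase.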